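What sits on the reacting atoms, before anything else is claimed? In `COc1cccc(C[S:4]C)c1`, S4 carries a methyl group and a benzyl group whose ring bears a methoxy group. In `C#C[CH2:2][Br:9]`, C2 carries Br9 and is joined to the carbon-carbon triple bond. The change as drawn is `COc1cccc(C[S:4]C)c1.C#C[CH2:2][Br:9]>>C#C[CH2:2][S@+:4](C)Cc1cccc(OC)c1.[Br-:9]`. As drawn, from left to right, this step is a bimolecular alkylation of a sulfide by an alkyl halide to a sulfonium salt. The drawing already tells what must happen to the bonds: S4-C2 forms and C2-Br9 breaks. Two neutral molecules go in, and a cation and a bromide anion come out.

What might one guess from this alone? The forecaster reasoned that sulfur would be a good nucleophile toward this soft carbon. It expected bromide to be a good leaving group. It thought that the neighbouring triple bond would take up some developing charge at C2 and lower the barrier against a plain primary bromide. One would then expect a barrier typical of a sulfide meeting an activated primary bromide in a polar medium. For the whole step, the forecaster reasoned that the new sulfur-carbon bond would be weaker than the broken carbon-bromine bond. It argued that separation of charge in a polar medium would compensate. The reaction energy should then be slightly negative.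

Each of these claims needs a number, and each number needs a convention. What follows is electronic energy at ωB97M-V/def2-TZVP on geometries from B3LYP-D3(BJ)/ma-def2-SVP (with p functions on hydrogen) in a conductor-like polarizable continuum model of acetonitrile wherever nothing else is named, with each barrier counted from the separated molecules; the geometries were optimised in that medium too.

How high, then, is the saddle point? The calculation has a barrier of 16.7 kcal/mol in electronic energy above the separated molecules at ωB97M-V/def2-TZVP//B3LYP-D3(BJ)/ma-def2-SVP (with p functions on hydrogen) in a conductor-like polarizable continuum model of acetonitrile. For that height, the blind forecast of 21.0 kcal/mol for the barrier in electronic energy above the separated molecules at ωB97M-V/def2-TZVP//B3LYP-D3(BJ)/ma-def2-SVP (with p functions on hydrogen) in a conductor-like polarizable continuum model of acetonitrile was 4.3 kcal/mol too high.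

Where else may the count begin? The two partners also meet in a complex at the reactant end of the path. Counted from there, the climb is a barrier of 19.4 kcal/mol in electronic energy above the complex of the two partners at ωB97M-V/def2-TZVP//B3LYP-D3(BJ)/ma-def2-SVP (with p functions on hydrogen) in a conductor-like polarizable continuum model of acetonitrile. How wide is the gap between these two zeros on the level of the geometries? Counted from the complex of the two partners the barrier in electronic energy at B3LYP-D3(BJ)/ma-def2-SVP (with p functions on hydrogen) in a conductor-like polarizable continuum model of acetonitrile is 3.7 kcal/mol higher than counted from the separated molecules. The depth of the complex is no sharp number here: in a double-zeta basis close partners borrow each other's basis functions, and that lowers both the complex and the transition state by a few kcal/mol against the separated molecules.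

What depends on the method, with the structures left alone? With the saddle point and the minima on both sides kept as optimised at B3LYP-D3(BJ)/ma-def2-SVP (with p functions on hydrogen), the barrier in electronic energy above the separated molecules in a conductor-like polarizable continuum model of acetonitrile comes to 7.2 kcal/mol at B3LYP-D3(BJ)/ma-def2-SVP (with p functions on hydrogen), 7.8 kcal/mol at B3LYP-D3(BJ)/def2-TZVP, 11.5 kcal/mol at PBE0-D3(BJ)/def2-TZVP and 16.7 kcal/mol at ωB97M-V/def2-TZVP.

And where does the step lead? The path ends with a -11.1 kcal/mol reaction energy in electronic energy between the minima at the two ends of the path at ωB97M-V/def2-TZVP//B3LYP-D3(BJ)/ma-def2-SVP (with p functions on hydrogen) in a conductor-like polarizable continuum model of acetonitrile. Beside it stands a -11.0 kcal/mol reaction energy in electronic energy between the minima at the two ends of the path at B3LYP-D3(BJ)/ma-def2-SVP (with p functions on hydrogen) in a conductor-like polarizable continuum model of acetonitrile. The separate molecules reach a -6.3 kcal/mol reaction energy in electronic energy between the separate, relaxed molecules of the two sides at ωB97M-V/def2-TZVP//B3LYP-D3(BJ)/ma-def2-SVP (with p functions on hydrogen) in a conductor-like polarizable continuum model of acetonitrile. The blind forecast of -4.0 kcal/mol for the reaction energy in electronic energy between the separate, relaxed molecules of the two sides at ωB97M-V/def2-TZVP//B3LYP-D3(BJ)/ma-def2-SVP (with p functions on hydrogen) in a conductor-like polarizable continuum model of acetonitrile was 2.3 kcal/mol too high.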